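I start with the groups on the drawing: `CO[C:5](=[CH2:7])[CH-:2][N+:6](C)=[CH2:4]>>CO[C:5]1=[CH:2][N:6](C)[CH2:4][CH2:7]1`. C5 carries a methoxy group and is double-bonded to a methylene end, C7. C2 carries the formal negative charge and one hydrogen, and it stands between C5 and N6. N6 carries the formal positive charge and a methyl group, and it is double-bonded to a second methylene end, C4.

So the chain runs C7, C5, C2, N6, C4, with a methylene end at each terminus. I join the two ends: C4-C7 forms. The product ring has five atoms: C2, C5, C7, C4 and N6. I now push the bonds around that ring. C5-C7 drops to a single bond, C2-C5 rises to a double bond, and N6-C4 drops to a single bond. Both formal charges are gone in the product, and the methoxy group stays on C5.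

The step drawn here, read from left to right, is a 1,5-electrocyclisation of a C-vinyl azomethine ylide.

The saddle point and the minima on both sides were optimised at B3LYP-D3(BJ)/def2-SVP. I keep those structures, and every other level is a single point on them. Two things are open. How high is the barrier to this ring closure? And how far does that number differ from one level to another? Unless something else is named, an energy here is an electronic energy at B3LYP-D3(BJ)/def2-SVP in the gas phase, and a barrier is counted from the reactant at its lowest located minimum.

I take the shifts one at a time. In electronic energy in the gas phase, the change from B3LYP-D3(BJ)/def2-SVP to B3LYP/6-31G(d)//B3LYP-D3(BJ)/def2-SVP moves the barrier, counted from the reactant at its lowest located minimum, by 0.4 kcal/mol, which counts as about the same. I keep the same structures and change the level once again: in electronic energy in the gas phase, the change from B3LYP-D3(BJ)/def2-SVP to PBE0-D3(BJ)/def2-SVP//B3LYP-D3(BJ)/def2-SVP moves the barrier, counted from the reactant at its lowest located minimum, by 0.9 kcal/mol, which counts as about the same.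

Now I want the heights themselves. Keeping the structures of the saddle point and of the minima on both sides as B3LYP-D3(BJ)/def2-SVP gave them, the barrier in electronic energy above the reactant at its lowest located minimum in the gas phase is 13.2 kcal/mol at B3LYP-D3(BJ)/def2-SVP, 12.8 kcal/mol at B3LYP/6-31G(d) and 12.3 kcal/mol at PBE0-D3(BJ)/def2-SVP.

One question remains: what separates the open reactant from the closed ring in energy? For this pair, the calculation has a reaction energy in electronic energy between the separate, relaxed molecules of the two sides at B3LYP-D3(BJ)/def2-SVP in the gas phase that comes to -35.0 kcal/mol. Beside it I set a reaction energy in electronic energy between the separate, relaxed molecules of the two sides at B3LYP/6-31G(d)//B3LYP-D3(BJ)/def2-SVP in the gas phase that comes to -37.5 kcal/mol. The third entry for the same pair is a reaction energy in electronic energy between the separate, relaxed molecules of the two sides at PBE0-D3(BJ)/def2-SVP//B3LYP-D3(BJ)/def2-SVP in the gas phase that comes to -40.9 kcal/mol.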